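`CO[C:1]([CH:4]=[CH2:9])=[CH2:3].O=C/[CH:6]=[CH:2]/C(F)(F)F`

Two bonds have to be made, and each joins a methylene end of one molecule to an alkene carbon of the other: C9-C2 forms, and C3-C6 forms. Three drawn double bonds give way in the same step: C1-C3 drops to a single bond, C9-C4 drops to a single bond, and C2-C6 drops to a single bond. In the four-carbon chain of the diene, C4-C1 rises to a double bond. The diene is `[CH2:9]=[CH:4][C:1](=[CH2:3])OC`. Its two methylene ends are C3 and C9, its inner carbons are C1 and C4, and C1 carries a methoxy group, which places that group next to the reacting end C3. C4, which carries one hydrogen, stands between C1 and C9. The alkene is `O=C/[CH:6]=[CH:2]/C(F)(F)F`. Each of its two alkene carbons, C6 and C2, carries one hydrogen: C6 bears a formyl group and C2 bears a trifluoromethyl group, and these two groups stand on opposite sides of the double bond as drawn. At the transition state the reacting atoms form a ring of six atoms, and the shape is exo, with the formyl group's carbonyl s-cis to the reacting C2-C6 double bond. The product is `CO[C:1]1=[CH:4][CH2:9][C@@H:2](C(F)(F)F)[C@H:6](C=O)[CH2:3]1`, a cyclohexene whose six-membered ring runs C1, C4, C9, C2, C6, C3. The methoxy group remains on C1, which is now joined to C4 by the ring double bond, and this makes the product a cyclic enol ether. C9 and C3 are ring methylene groups. The trifluoromethyl group ends up on C2, next to C9. The formyl group ends up on C6, next to C3, and C3 lies between C6 and C1. C2 and C6 are neighbouring stereocentres, each drawn with a defined configuration.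
This reaction's class has a card, which rests on 50 reactions of our own computing; each is, as drawn, a Diels-Alder reaction, and has a path that joins its two ends; all of them are computed here along the path that puts the dienophile's carbonyl, cyano or nitro group exo (away from the diene's inner carbons) and places the carbon that bears it 1,3 to the diene's substituted carbon on the new ring, and pair a 2-substituted open-chain diene with an (E)-1,2-disubstituted alkene. At ωB97M-V/def2-TZVP//B3LYP-D3(BJ)/def2-SVP in the gas phase, all energies are electronic; a barrier counts from the separated molecules. The card's median barrier is 19.4 kcal/mol, and eight of ten of its barriers lie between 16.4 kcal/mol and 24.2 kcal/mol. Tried on its own members, each left out in turn, the median of the others misses the calculated barrier by 2.6 kcal/mol on the mean; 54% of these estimates lie within two kcal/mol. Made without this reaction, the estimate is 19.4 kcal/mol. The barrier from the calculation itself is 16.1 kcal/mol. That lies under the lower end of the span of the card's middle eight tenths. The estimate missed by 3.3 kcal/mol, too high; that is larger than the card's mean error of 2.6 kcal/mol. At the saddle point, for C9-C2 eight of ten of the card's reactions have 2.07 Å to 2.18 Å, the card estimates 2.13 Å, and the calculation gives 2.07 Å; for C3-C6 eight of ten of the card's reactions have 2.26 Å to 2.47 Å, the card estimates 2.38 Å, and the calculation gives 2.46 Å. As judged by how far its bonds have changed, the saddle point is early.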